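`C[C:8](C)=[CH2:5].C=C(N)N[CH:2]=O`

Four atoms make up the ring at the saddle point of this step, C2, H2, C5 and C8, and they come from the two molecules of `C[C:8](C)=[CH2:5].C=C(N)N[CH:2]=O>>C=C(N)N[C:2](=O)[C:8](C)(C)[CH3:5]`. A class here gathers steps in which the same bonds change; in this step a carbon-carbon bond forms, a carbon-hydrogen bond forms, a carbon-hydrogen bond breaks and a carbon-carbon double bond becomes a single bond; its fellow members are steps that start from two molecules, from a public data set, recomputed here. The sorting looks at the changing bonds and at which of them share an atom, at nothing beyond in the molecules; the members hold up to 10 non-hydrogen atoms.

What are the two molecules? One, `[CH2:5]=[C:8](C)C`, is isobutene. Its double bond joins C8 to C5. C8 carries two methyl groups and holds no hydrogen, while C5 is a terminal methylene carbon with two hydrogens.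

The other, `C=C(N)N[CH:2]=O`, is a formamide. Its formyl carbon, C2, is double-bonded to oxygen and singly bonded to the amide nitrogen and to H2, the one hydrogen that C2 has. The amide nitrogen holds a hydrogen of its own and is joined to an alkene carbon, which also carries an amino group and a terminal methylene group.

Which bonds change, and between which atoms? C2-H2 breaks, and H2 passes to C5, where the new bond C5-H2 forms. C2 is joined to C8 through the new bond C8-C2. C8-C5 drops to a single bond. Of the two alkene carbons, the methylene end receives the hydrogen and the carbon with the two methyl groups receives the formyl carbon.

What is new in the product, `C=C(N)N[C:2](=O)[C:8](C)(C)[CH3:5]`? C5 has become a methyl group with three hydrogens, and C8 now bears three methyl groups and C2. That makes a tert-butyl group, and it stands on the carbonyl carbon where H2 stood.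

One level throughout, B3LYP-D3(BJ)/def2-SVP, geometries and harmonic frequencies included; 298.15 K, ideal gases at 1 atm each; in this class two molecules meet at the saddle point; each barrier is taken from the separated molecules. Three terms lead from the electronic barrier to the free energy of activation: zero-point energy, thermal enthalpy, and minus the temperature times the entropy, each as a change. This step's barrier: 73.5 kcal/mol in electronic energy, 85.6 kcal/mol in free energy; the correction is +12.1 kcal/mol. The entropy term alone comes to +13.2 kcal/mol: at the saddle point two molecules move as one unit, and free motion has turned into vibration. 72 steps counted for the class: a median correction of +12.5 kcal/mol, four in five between +10.0 kcal/mol and +14.5 kcal/mol; this step's correction lies inside that range. With only the electronic barrier of a further step in hand: add 12.5 kcal/mol, keep 2.5 kcal/mol as margin; at least four of five counted steps lay inside. Applied here the rule yields 86.0 kcal/mol, the calculation 85.6 kcal/mol; that leaves 0.4 kcal/mol, which is inside the margin.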